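The forecaster had the two drawn structures, the bonds that change, and the level and medium of the calculation to come. It had no energy, no length and no bond order from that calculation.

What do the structures show? The reactant `[O:8]=[C:1]1C[CH:4]=[CH:2][CH2:5]N1` is a six-membered ring holding an amide and one double bond between carbons. C5 stands between the ring nitrogen and the alkene carbon C2, and it carries H5. On the far side of the nitrogen stands C1 with its carbonyl oxygen O8. In the product `[OH:8][C+:1]1C[CH:4]=[CH:2][CH-:5]N1` the hydrogen has moved: C5-H5 breaks and O8-H5 forms. As drawn, C1 then bears a positive formal charge and C5 a negative one.

How did the reasoning run from there? The forecaster reasoned that the hydrogen has to cross the amide unit in a cramped cyclic array. It thought that the breaking and the forming bond could not both be collinear with the hydrogen. The product was thought to be a charge-separated tautomer with only limited support for either charge, so the forecaster expected a steeply rising path in the gas phase. The amide oxygen should accept a hydrogen fairly willingly, the forecaster argued, but the bond at C5, which is in fact allylic and next to the nitrogen, was mistaken for an ordinary aliphatic one that gives up its hydrogen at great cost. From this the forecaster concluded that the barrier would be very high. It also expected a late saddle point, with the bond to carbon substantially stretched and the bond to oxygen close to finished.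

Where is the hydrogen at the saddle point? The bond to oxygen is taken up here. In the optimised structure there is an O8-H5 distance of 1.20 Å at the transition state, to be set beside an O8-H5 distance of 0.97 Å at the product end of the path. The blind forecast of 1.15 Å for O8-H5 at the transition state is 0.05 Å shorter than the calculated value and counts as a hit.

And the bond being given up? The path begins with a C5-H5 distance of 1.11 Å at the reactant end of the path, and the saddle point has a C5-H5 distance of 1.73 Å at the transition state. On this length, the forecast of 1.48 Å for C5-H5 is 0.25 Å shorter than the calculated value.

What moves in the imaginary mode? The saddle point carries a single imaginary frequency of 1531i cm-1. Within that motion, of the stretching of the two forming and breaking bonds in the imaginary mode, O8-H5 makes up 53%, and of the stretching of the two forming and breaking bonds in the imaginary mode, C5-H5 makes up 47%.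

How does the change spread over the path? Here along the path the bonds change in one stage, and along the path C5-H5 and O8-H5 change together.

How far have the bonds come? A convention is needed for this: by bond order is meant the Wiberg bond order in the IAO basis, by charge the IAO charge, at B3LYP-D3(BJ)/def2-SVP. The hydrogen is bound on its two sides with an O8-H5 bond order of 0.52 at the transition state and a C5-H5 bond order of 0.35. The ring around it answers with a C2-C5 bond order of 1.27, an O8-C1 bond order of 1.41 and a C4-C2 bond order of 1.65. In terms of progress, the two forming and breaking bonds have made 62% of their change in bond order on average. As to the place of the saddle point on the path, the blind forecast that the transition state would be late holds: the saddle point is late.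

How high does all this lie? For the energies, what follows is electronic energy at ωB97M-V/def2-TZVP on geometries from B3LYP-D3(BJ)/def2-SVP in the gas phase wherever nothing else is named, with each barrier counted from the minimum at the reactant end of the path. Between its two ends the path has a 51.2 kcal/mol reaction energy in electronic energy between the minima at the two ends of the path at ωB97M-V/def2-TZVP//B3LYP-D3(BJ)/def2-SVP in the gas phase. The climb to the saddle point comes out as a barrier in electronic energy above the minimum at the reactant end of the path at ωB97M-V/def2-TZVP//B3LYP-D3(BJ)/def2-SVP in the gas phase that comes to 93.3 kcal/mol. Against that number, the blind forecast of 72.0 kcal/mol for the barrier in electronic energy above the minimum at the reactant end of the path at ωB97M-V/def2-TZVP//B3LYP-D3(BJ)/def2-SVP in the gas phase lies 21.3 kcal/mol under the calculated value.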